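The drawing to start from is `C[C:2]#[N+:4][CH2-:5].COc1cccc([C:7]#[C:6]C)c1>>COc1cccc([C:7]2=[C:6](C)[CH2:5][N:4]=[C:2]2C)c1`. As drawn, from left to right, this step is a 1,3-dipolar cycloaddition of a nitrile ylide to an alkyne. Take the ylide. C2 carries a methyl group and is joined to N4 by a triple bond. N4 bears the formal positive charge, and its two neighbours are C2 and C5. C5 is a methylene end with two hydrogens and the formal negative charge. Now the alkyne. C7 and C6 are joined by a triple bond, and each of them carries one group. On C7 sits a phenyl ring with a methoxy group at the meta position, counted from the ring carbon bonded to C7. On C6 sits a methyl group. Two bonds form. C2-C7 joins the nitrile carbon of the ylide to the aryl-bearing carbon of the alkyne, and C5-C6 joins the methylene end to the methyl-bearing carbon of the alkyne. The product holds a ring of five atoms: C2, N4, C5, C6 and C7. In that ring C7-C6 is a double bond, where the alkyne had a triple bond. The carbon-nitrogen triple bond of the ylide appears there as a carbon-nitrogen double bond. The formal charges of the ylide are gone in the product, and C5 is a neutral methylene group between C6 and N4. Barriers are heights above the separated molecules; no structure was relaxed in a solvent model: each such model acts on the gas-phase geometries as they are; every barrier here is an electronic energy at B3LYP-D3(BJ)/def2-SVP. This step has a barrier of 6.5 kcal/mol in the gas phase and one of 7.6 kcal/mol in a conductor-like polarizable continuum model of toluene: the change of medium shifts the barrier by +1.1 kcal/mol. Taking the 305 counted steps of the class together, the same change of medium shifts the barrier by +1.0 kcal/mol in the median, and by +0.6 kcal/mol to +1.4 kcal/mol in eight of ten; this step, itself counted, lies within that span. For a further step that belongs to this class, add 1.0 kcal/mol to its barrier in the gas phase to estimate the one in the conductor-like model of toluene, the margin being 0.4 kcal/mol, the farthest that the span runs from its median; such a margin leaves the continuum model's own error aside. On the present step 6.5 kcal/mol plus 1.0 kcal/mol comes out at 7.5 kcal/mol; the barrier computed in the conductor-like model of toluene is 7.6 kcal/mol; the two lie 0.1 kcal/mol apart, inside the margin; the barrier in the gas phase, left as it is, lies 1.1 kcal/mol from the value computed in the conductor-like model of toluene.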